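The forecaster could see the two drawn structures, the named atoms and the list of bonds that change; it could see no energy, no optimised distance and no bond order. The reactant is `O=[N+]([O-])c1cccc([C@@H:2]2C[CH:5]=[CH:8][CH:3]=[CH:6]2)c1` and the product is `O=[N+]([O-])c1cccc([C:2]2=[CH:6][CH:3]=[CH:8][CH2:5]C2)c1`. As drawn, the reactant carries a nitrophenyl group on C2, a saturated carbon of a six-membered ring that also bears H2. The chain from C6 through C3 and C8 to C5 holds the two double bonds of the ring. In the product the former H2 sits on C5, and C2 has become a doubly bonded carbon. The bond H2-C2 breaks and the bond H2-C5 forms. The double bonds move over by one position: C2-C6 and C3-C8 rise to double bonds, and C6-C3 and C8-C5 drop to single bonds.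

From these structures the forecaster reasoned that the hydrogen would migrate across the diene within a cyclic arrangement kept in place by the ring. It expected a price for bringing the two termini toward each other, and it expected the nitrophenyl group to stabilise whatever character develops at C2 as its bond to hydrogen stretches. On the energy of reaction the forecaster argued that the aryl ring would be out of conjugation with the diene at the start and would be conjugated with it at the end. The forecaster concluded that the step should release energy and that the saddle point should therefore lie toward the reactant side. For the geometry it expected both distances from carbon to the migrating hydrogen to be stretched to a similar degree, with H2-C2 expected to be the shorter of the two.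

The geometry comes first in the computed results. The reference for the departing hydrogen is H2-C2 at 1.11 Å at the reactant end of the path. The optimised saddle point has H2-C2 at 1.51 Å at the transition state. On this distance, the forecast of 1.40 Å for H2-C2 is 0.11 Å shorter than the calculated value and counts as a hit. The other contact of the hydrogen appears as H2-C5 at 1.54 Å. The forecast of 1.50 Å for H2-C5 is 0.04 Å shorter than the calculated value and counts as a hit.

A convention on energies is needed next: barriers are counted from the minimum at the reactant end of the path; unless something else is named they are given in electronic energy, in the gas phase, at ωB97M-V/def2-TZVP//B3LYP-D3(BJ)/def2-SVP. The calculation places the climb as a barrier in electronic energy above the minimum at the reactant end of the path at ωB97M-V/def2-TZVP//B3LYP-D3(BJ)/def2-SVP in the gas phase that comes to 41.1 kcal/mol. For the height, the blind forecast of 37.0 kcal/mol for the barrier in electronic energy above the minimum at the reactant end of the path at ωB97M-V/def2-TZVP//B3LYP-D3(BJ)/def2-SVP in the gas phase lies 4.1 kcal/mol under the calculated value.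

The position of the saddle point along the path remains. Here by bond order is meant the Wiberg bond order in the IAO basis, by charge the IAO charge, at B3LYP-D3(BJ)/def2-SVP. In these terms H2-C2 has covered 53% of the way to its product bond order at the transition state, and H2-C5 has covered 44% of the way to its product bond order. As to where that leaves the saddle point, the blind forecast that the transition state would be early does not hold: this is a central transition state.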